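`C[C:6]#[N+:2][O-:7].O=C1C=C(Cl)C(=O)[CH:9]=[CH:8]1`

Two bonds have to be made in this step: C6-C8 forms between the carbon end of `C[C:6]#[N+:2][O-:7]` and one ring carbon of `O=C1[CH:8]=[CH:9]C(=O)C(Cl)=C1`, and O7-C9 forms between the oxide oxygen and the neighbouring ring carbon. No bond is cut outright. In the drawn structures C6-N2 drops to a double bond and C8-C9 drops to a single bond. The three atoms C6, N2 and O7 of the one molecule and the two atoms C8 and C9 of the other are the reacting atoms, and at the transition state they form a ring of five atoms. C8 and C9 are the two hydrogen-bearing carbons on the side of the quinone ring that carries no chlorine, and each sits next to a carbonyl group. The product `CC1=NO[C@H]2C(=O)C(Cl)=CC(=O)[C@@H]12` holds the new heterocycle joined to the six-membered ring along the bond between these two carbons.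

The structures leave one matter open. How high does the saddle point lie above the two molecules? And does one saddle point have one barrier, or does the answer depend on the method that evaluates the energy? An energy needs a stated convention: what follows is electronic energy at ωB97M-V/def2-TZVP on geometries from B3LYP-D3(BJ)/def2-SVP in the gas phase wherever nothing else is named, with each barrier counted from the separated molecules. For this cycloaddition the calculation finds a barrier in electronic energy above the separated molecules at ωB97M-V/def2-TZVP//B3LYP-D3(BJ)/def2-SVP in the gas phase that comes to 7.6 kcal/mol.

The geometries can be kept as they are while the energy is evaluated again by other methods. Set side by side, the barrier in electronic energy above the separated molecules in the gas phase, always with the saddle point and the minima on both sides as optimised at B3LYP-D3(BJ)/def2-SVP, comes to 2.8 kcal/mol at B3LYP-D3(BJ)/def2-SVP, 9.8 kcal/mol at B3LYP/6-31G(d), 8.3 kcal/mol at ωB97X-D/6-311+G(d,p), 10.3 kcal/mol at ωB97X-D/def2-TZVP and 7.6 kcal/mol at ωB97M-V/def2-TZVP. Each of these values can also be read as a shift against the method that supplied the geometries. Without the dispersion correction and in another basis, in electronic energy in the gas phase, the change from B3LYP-D3(BJ)/def2-SVP to B3LYP/6-31G(d)//B3LYP-D3(BJ)/def2-SVP raises the barrier, counted from the separated molecules, by 6.9 kcal/mol. For the next method in the series, in electronic energy in the gas phase, the change from B3LYP-D3(BJ)/def2-SVP to ωB97X-D/6-311+G(d,p)//B3LYP-D3(BJ)/def2-SVP raises the barrier, counted from the separated molecules, by 5.4 kcal/mol. For the remaining one, in electronic energy in the gas phase, the change from B3LYP-D3(BJ)/def2-SVP to ωB97X-D/def2-TZVP//B3LYP-D3(BJ)/def2-SVP raises the barrier, counted from the separated molecules, by 7.4 kcal/mol.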